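At the reactant end of the path the bonding is that of the two partners as drawn, `F[C:4]F` and `O=C[C:1](Cl)=[CH2:2]`. In the carbene, C4 bears two fluorine atoms and makes no bond to any other carbon. In the alkene, C1 carries a chlorine atom and a carbonyl group and is joined by a double bond to C2, a methylene end. The step as a whole is drawn as `F[C:4]F.O=C[C:1](Cl)=[CH2:2]>>O=C[C@:1]1(Cl)[C:4](F)(F)[CH2:2]1`. As drawn, from left to right, this step is an addition of a singlet carbene to an alkene (cyclopropanation).

Two bonds form, C4-C2 and C4-C1, and C2-C1 drops to a single bond. No bond breaks as drawn. The drawn product, `O=C[C@@:1]1(Cl)[CH2:2][C:4]1(F)F`, contains a three-membered ring. In that product C1 carries the chlorine atom, the carbonyl group, C2 and C4, while C4 carries the two fluorine atoms, C1 and C2. In the calculation the transition state is s-cis: the non-reacting carbonyl group on C1 has its oxygen on the same side of its bond to C1 as the double bond C2-C1. Two matters remain open for this discussion: the place of the transition state on the path, and the order in which C4-C2 and C4-C1 change.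

For the numbers on this path, here the level is B3LYP-D3(BJ)/def2-SVP in the gas phase, energies are told in electronic energy and a barrier is measured from the complex of the two partners, save where something else is named. Throughout, by bond order is meant the Wiberg bond order in the IAO basis, by charge the IAO charge.

Attention goes to C4 and its two distances, to C2 and to C1. The point at 2% of the stretch of the path in which the bonds change has an electronic energy at B3LYP-D3(BJ)/def2-SVP in the gas phase of 0.7 kcal/mol above the complex of the two partners, with 2.57 Å for C4-C2 (bond order 0.09), 2.96 Å for C4-C1 (0.06).

Where does the transition state for the attack of C4 on C2 and C1 lie? The transition state is reached at 27% of the stretch of the path in which the bonds change. The climb of C4 onto C2 and C1 comes out as a barrier of 2.3 kcal/mol in electronic energy above the complex of the two partners at B3LYP-D3(BJ)/def2-SVP in the gas phase. Beside it, for the same atoms C4, C2 and C1, stands a barrier of 7.4 kcal/mol in electronic energy above the complex of the two partners at ωB97M-V/def2-TZVP//B3LYP-D3(BJ)/def2-SVP in the gas phase.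

How far have C4-C2 and C4-C1 changed at the transition state? At the transition state the two forming bonds stand, on average, at 26% of their change in bond order; under 40% counts as early and over 60% as late, so it is early; the per cent of the stretch measures something else, the place on the way.

Do C4-C2 and C4-C1 change together or one after the other? Along the path C4-C1 lags behind C4-C2. C4-C2 has made half of its change by 36% of the stretch of the path in which the bonds change, and C4-C1 has made half of its change by 66% of that stretch. The path has a single stage.

The atoms to watch at the next point are again C4, C2 and C1. The point at 76% of the stretch of the path in which the bonds change has an electronic energy at B3LYP-D3(BJ)/def2-SVP in the gas phase of 20.6 kcal/mol below the complex of the two partners, with 1.47 Å for C4-C2 (bond order 1.03), 2.10 Å for C4-C1 (0.50). The point at 76% of that stretch is not the path's end: its energy stands 26.6 kcal/mol above the minimum at the product end of the path. The step has a reaction energy that comes to -47.2 kcal/mol in electronic energy between the minima at the two ends of the path at B3LYP-D3(BJ)/def2-SVP in the gas phase.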